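The bonds to be made and broken in `COC(=O)Oc1cccc[c:1]1[O:4][C:5](SC)=[S:8]>>COC(=O)Oc1cccc[c:1]1[S:8][C:5](SC)=[O:4]` are C1-S8, which forms, and C1-O4, which breaks. As drawn, from left to right, this step is a 1,3 shift of an aryl group from oxygen to sulfur in O-aryl thiono compounds.

C1 is a carbon of the benzene ring. In the reactant it is joined to O4, and O4 is joined to C5, which bears a methylthio group and is drawn with a double bond to S8. The ring carbon next to C1 carries a methoxycarbonyloxy group, drawn unchanged on both sides of the arrow. In the product, C1 is joined to S8, S8 is joined to C5, and C5 still bears the methylthio group. Read from the drawing, O4-C5 rises to a double bond and C5-S8 drops to a single bond. The carbon C5 keeps all three of its neighbours, and the ring moves from one end of this unit to the other.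

Several questions stay open in the drawing. How long are C1-O4 and C1-S8 at the saddle point? Does one of them stand nearer its final state than the other? What happens to the charge on the oxygen and the sulfur as the ring passes between them? How high is the climb, and where does the step end?

The optimised transition state has C1-S8 at 2.29 Å and C1-O4 at 1.85 Å at the transition state. At the ends of the path, the structures have C1-O4 at 1.38 Å at the reactant end of the path and C1-S8 at 1.78 Å at the product end of the path. The saddle point has a single imaginary frequency of 572i cm-1, and the motion in that mode is shared between the two bonds. Of the stretching of the two forming and breaking bonds in the imaginary mode, C1-O4 makes up 73%.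

To say how far each bond has come, a measure is needed: bond orders are Wiberg bond orders in the IAO basis and charges are IAO charges. C1-S8 has covered 53% of the way to its product bond order at the transition state, and C1-O4 has covered 55% of the way to its product bond order. At the transition state, C1-O4 and C1-S8 are about equally far along. The saddle point has C1-S8 with a bond order of 0.54 at the transition state and C1-O4 with a bond order of 0.43. Within the unit around C5, the same structure has O4-C5 with a bond order of 1.42 and C5-S8 with a bond order of 1.32.

Where between reactant and product does the saddle point lie? On average the two forming and breaking bonds stand at 54% of their change in bond order. This is a central transition state, and the path has a single stage.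

Now the charges. The oxygen end shows -0.28 e on O4 at the reactant end of the path and -0.36 e on O4 at the transition state. The sulfur end shows -0.13 e on S8 at the reactant end of the path and -0.01 e on S8 at the transition state. The ring carbon between them shows 0.17 e on C1 at the reactant end of the path and 0.13 e on C1 at the transition state.

How high is the saddle point? For this question, energies are given in free energy (harmonic, 1 M) at B3LYP-D3(BJ)/def2-SVP in the gas phase and a barrier is counted from the reactant at its lowest located minimum, unless something else is named. In the calculation, with the saddle point and the minima on both sides kept as optimised at B3LYP-D3(BJ)/def2-SVP, the barrier in free energy (harmonic, 1 M) above the reactant at its lowest located minimum in the gas phase comes to 39.4 kcal/mol at B3LYP-D3(BJ)/def2-SVP, 38.2 kcal/mol at B3LYP-D3(BJ)/6-31G(d), 43.2 kcal/mol at M06-2X/def2-TZVP and 40.5 kcal/mol at ωB97X-D/def2-TZVP. Does a continuum medium move this barrier? By the calculation, going from the gas phase to the SMD (solvation model based on density) continuum model of acetonitrile at B3LYP-D3(BJ)/def2-SVP, in electronic energy, moves the barrier, counted from the reactant at its lowest located minimum, by 0.2 kcal/mol: the two values count as about the same. For the second medium, going from the gas phase to the SMD (solvation model based on density) continuum model of toluene at B3LYP-D3(BJ)/def2-SVP, in electronic energy, moves the barrier, counted from the reactant at its lowest located minimum, by 0.2 kcal/mol: the two values count as about the same.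

Where does the step end? The optimised structures at the two ends give a reaction energy that comes to -15.1 kcal/mol in free energy (harmonic, 1 M) between the reactant and the product, each at its lowest located minimum at B3LYP-D3(BJ)/def2-SVP in the gas phase.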